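In `C1CC1[NH2+:5][BH3-:4].CCC[N:9]=[CH2:3]>>C1CC1[NH:5][BH2:4].CCC[NH:9][CH3:3]`, H5-N9 and H4-C3 form while H5-N5 and B4-H4 break: N5 hands H5 to N9, and B4 hands H4 to C3. As drawn, C3-N9 drops to a single bond. The second reaction, `C1CC1[NH2+:5][BH3-:4].CC(C)[N:9]=[CH2:3]>>C1CC1[NH:5][BH2:4].CC(C)[NH:9][CH3:3]`, carries the same labels and starts from the same partner, `[BH3-][NH2+]C1CC1`.

What differs is the group on N9, in `[CH2:3]=[N:9]CCC` and in `[CH2:3]=[N:9]C(C)C`. In the propyl member, N9 carries an unbranched chain of three carbons; in the isopropyl member, the same three carbons branch at the carbon bound to N9. The change therefore sits directly on an atom that gains a bond, and N9 is itself bonded to C3, the atom that receives H4.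

What has to be known? Does this group shift the barrier, and by how much? Does it alter the state of H5-N9 at the transition state? Does anything reach the bonds further off? And where does the step end?

The barrier comes up for inspection now, and with it the convention for every energy. Unless the sentence names something else, read every energy as electronic energy at ωB97M-V/def2-TZVP on geometries from B3LYP-D3(BJ)/def2-SVP in the gas phase and every barrier as measured from the separated molecules. For the one change on N9, from the isopropyl member to the propyl member the barrier in electronic energy above the separated molecules at ωB97M-V/def2-TZVP//B3LYP-D3(BJ)/def2-SVP in the gas phase goes down by 1.1 kcal/mol, from 13.1 kcal/mol to 12.0 kcal/mol.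

A barrier alone leaves the structures open. The sceptic wants each bond at the saddle point, in both members. The bond orders are of Wiberg's kind, in the IAO basis and the charges are IAO charges, at B3LYP-D3(BJ)/def2-SVP.

Where on the path does that saddle point lie? In the calculation, the transition state is early in both members. The group sits on N9, and the bond to ask about is H5-N9, then H4-C3 at the neighbouring carbon, then the two breaking bonds. Do their distances, or the charges on their atoms, separate the members? The two members are about the same in the H5-N9 distance, the H4-C3 distance, the H5-N5 distance, the B4-H4 distance, the charge on H5, the charge on N5, the charge on B4, the charge on H4, the charge on C3 and the charge on N9, all at the transition state.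

Does any one bond stand apart inside a member? At the transition state of the isopropyl member, H5-N9, H4-C3, H5-N5 and B4-H4 are about equally far along. The propyl member needs the same check, pair by pair. Starting from N9, H4-C3 and H5-N9 are about equally far along at the transition state of the propyl member. For the hydrogen leaving N5, H5-N5 and H5-N9 are about equally far along at the transition state of the propyl member, and at the transition state of the propyl member, H4-C3 and H5-N5 are about equally far along. The boron end remains: at the transition state of the propyl member, B4-H4 and H4-C3 are about equally far along.

Both members give `BNC1CC1`, beside `CCCNC` in the propyl member and `CNC(C)C` in the isopropyl member. How do the two steps compare from end to end? The reaction energy in electronic energy between the separate, relaxed molecules of the two sides at ωB97M-V/def2-TZVP//B3LYP-D3(BJ)/def2-SVP in the gas phase for the isopropyl member, -29.5 kcal/mol, and that for the propyl member, -29.7 kcal/mol, are about the same.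

One question remains: what does the calculation behind the geometries say of the barriers? The barrier in electronic energy above the separated molecules at B3LYP-D3(BJ)/def2-SVP in the gas phase for the isopropyl member, 4.7 kcal/mol, and that for the propyl member, 4.2 kcal/mol, are about the same.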